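`C[N+:9](C)([O-:1])[CH2:3]/[CH:5]=[CH:6]/CC#N`

Which of the bonds C6-O1 and C3-N9 has to be made, and which has to be broken? You can read that off the reaction as drawn: `C[N+:9](C)([O-:1])[CH2:3]/[CH:5]=[CH:6]/CC#N>>C[N:9](C)[O:1][C@@H:6](CC#N)[CH:5]=[CH2:3]`. As drawn, from left to right, this step is a [2,3]-Meisenheimer rearrangement of an allylic amine oxide. On the left you have one molecule, the amine oxide, with a formal positive charge on N9 and a formal negative charge on O1. Besides O1, N9 carries two methyl groups and the methylene carbon C3 of the allylic chain. That chain has a double bond between C5 and C6, drawn trans. What sits at C6? One hydrogen and a cyanomethyl group. Now look at the right. You again have one molecule, a neutral alkoxyamine, and neither N9 nor O1 carries a formal charge there. Which bond is new? C6-O1 forms, joining the oxygen to the carbon with the cyanomethyl group. Which bond is gone? C3-N9 breaks, and the dimethylamino nitrogen stays attached through O1 alone. In the chain, C6-C5 drops to a single bond and C5-C3 rises to a double bond, which leaves C3 as a terminal methylene end. C6, an alkene carbon on the left, is a stereocentre on the right, and the product is drawn as one enantiomer. Everything here is at B3LYP-D3(BJ)/def2-SVP in the gas phase, the geometries and harmonic frequencies too; in this class one molecule becomes another; both reaction energies are taken between the reactant and the product, each at its lowest located minimum, the reactant side's energy being taken off the product side's; free energies are for ideal gases at 298.15 K, each species at 1 atm; the entropy term of a correction is minus that temperature times the change of entropy, so a loss of entropy gives it a plus sign. For this step the calculation gives a reaction energy of -16.8 kcal/mol in electronic energy and of -18.3 kcal/mol in free energy: its correction is -1.5 kcal/mol. The entropy term alone comes to -1.0 kcal/mol: as many molecules leave as entered, and what changes is mostly vibration; beside the entropy term stands -0.5 kcal/mol of zero-point energy and thermal enthalpy. Class aside, over 17,607 computed steps in which one molecule becomes another, none larger than 26 non-hydrogen atoms, the corrections centre on a median of +0.1 kcal/mol, with four in five between -1.6 kcal/mol and +3.1 kcal/mol; for a step whose class is not counted, that gives the rule by the count of molecules: the electronic reaction energy as it stands, margin 3.0 kcal/mol. Narrowed to this class (91 counted steps) the median correction is -1.8 kcal/mol and four in five fall between -2.5 kcal/mol and -1.0 kcal/mol; the step told here stands inside that range. For a further step of the class: take 1.8 kcal/mol off its electronic reaction energy to obtain the one in free energy; margin 0.8 kcal/mol, that range's farthest reach from its median, which covers at least four in five of the counted steps; it is the correction's spread that the margin measures: how accurate the reaction energy is at this level is another matter. Worked on this step, the rule by the count of molecules keeps -16.8 kcal/mol; the calculation has -18.3 kcal/mol; the two lie 1.5 kcal/mol apart, inside the count's margin of 3.0 kcal/mol. With the class's median instead, -16.8 kcal/mol less 1.8 kcal/mol makes -18.6 kcal/mol, 0.3 kcal/mol away from the computed -18.3 kcal/mol, inside the class's margin of 0.8 kcal/mol; the nearer estimate is the class's.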